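The forecaster could see the drawing of this step and the list of bonds that change, and it could see no number from the calculation. The drawing is `OC/[CH:9]=[NH+:7]/[O-:6].C#[CH:2]>>C#[C:2][O:6][NH:7][CH2:9]CO`. Here partner A is `[O-:6]/[NH+:7]=[CH:9]/CO`, which bears O6, N7 and C9, and partner B is `C#[CH:2]`, which bears C2 and H2. Reading the structures, O6 carries the negative formal charge and N7 the positive one. O6-C2 and C9-H2 form, C2-H2 breaks, and C9-N7 drops to a single bond. The atoms C2, H2, C9, N7 and O6 make up a ring of five atoms at the transition state.

The forecaster reasoned that the hydrogen would have to be pried off a very strong carbon-hydrogen bond and handed to a carbon that would be only weakly electrophilic. It reasoned that nothing catalytic would assist. The forecaster thought the oxygen a good nucleophile but expected little help from the alkyne, which it judged unactivated. The forecaster judged the five-membered arrangement awkward for a linear alkyne. The forecaster expected a barrier comparable to that of a pericyclic hydrogen transfer on an unactivated partner. The forecaster reasoned that C2-H2 should be substantially stretched at the transition state but not fully broken. The forecaster reasoned that O6-C2 should still be long there because C2 would be a poor electrophile. The forecaster thought the bonds lost and the bonds gained would roughly balance, so the transition state should sit midway between reactant and product.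

Now for the calculation, where the level is ωB97M-V/def2-TZVP//B3LYP-D3(BJ)/def2-SVP in the gas phase and the energies are given in electronic energy, unless something else is named; a barrier is counted from the separated molecules. What does the climb cost each partner? The 31.4 kcal/mol of electronic energy to distort partner A, the 16.9 kcal/mol of electronic energy to distort partner B and the electronic interaction energy of -12.9 kcal/mol between them add up to the barrier of 35.4 kcal/mol in electronic energy above the separated molecules at B3LYP-D3(BJ)/def2-SVP in the gas phase. The figure that counts for this step is a barrier in electronic energy above the separated molecules at ωB97M-V/def2-TZVP//B3LYP-D3(BJ)/def2-SVP in the gas phase that comes to 46.1 kcal/mol. The blind forecast of 48.0 kcal/mol for the barrier in electronic energy above the separated molecules at ωB97M-V/def2-TZVP//B3LYP-D3(BJ)/def2-SVP in the gas phase was 1.9 kcal/mol too high, which counts as a hit.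

Turning to the orbitals of the two partners, the gap from the HOMO of partner B to the LUMO of partner A at B3LYP-D3(BJ)/def2-SVP, 7.6 eV, is larger than the gap from the HOMO of partner A to the LUMO of partner B at B3LYP-D3(BJ)/def2-SVP, 6.7 eV.

Next comes the shape of the saddle point, which has a single imaginary frequency of 467i cm-1, and the path runs in one stage. The alkyne hydrogen shows a C2-H2 distance of 1.08 Å at the reactant end of the path and a C2-H2 distance of 1.20 Å at the transition state. The forecast of 1.38 Å for C2-H2 was 0.18 Å too long. The new carbon-oxygen bond comes with an O6-C2 distance of 1.30 Å at the product end of the path and an O6-C2 distance of 1.54 Å at the transition state. The forecast of 1.95 Å for O6-C2 was 0.41 Å too long. The receiving carbon C9 stands with a C9-H2 distance of 1.72 Å, against a C9-H2 distance of 1.11 Å at the product end of the path.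

By bond order is meant the Wiberg bond order in the IAO basis, by charge the IAO charge, at B3LYP-D3(BJ)/def2-SVP. The optimised saddle point has O6-C2 with a bond order of 0.75 at the transition state, C9-H2 with a bond order of 0.24 and C2-H2 with a bond order of 0.68. Inside partner A it has C9-N7 with a bond order of 1.28 and N7-O6 with a bond order of 1.06. As for the flow of electrons between the molecules, partner A has given up 0.03 e of charge at the transition state, and partner B has taken up 0.03 e of charge at the transition state.

How far has each bond come? O6-C2 has covered 64% of the way to its product bond order at the transition state, while C9-H2 has covered 26% of the way to its product bond order. For the bond being given up, C2-H2 has covered 25% of the way to its product bond order. Over all three, the three forming and breaking bonds have made 38% of their change in bond order on average. The blind forecast that the transition state would be central does not hold: the saddle point is early.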